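`COC(=O)[C:7](C)=[N+:5]=[N-:2].N#C[C:6]#[CH:9]>>COC(=O)[C@@:7]1(C)[N:5]=[N:2][C:6](C#N)=[CH:9]1`

`C[C:7](c1ccccc1)=[N+:5]=[N-:2].N#C[C:6]#[CH:9]>>C[C@@:7]1(c2ccccc2)[N:5]=[N:2][C:6](C#N)=[CH:9]1`

Taken from left to right as drawn, the one reaction is a 1,3-dipolar cycloaddition of a diazo compound to an alkyne and so is the other.

Both reactions use the same alkyne and the same kind of diazo compound. On the left-hand side of each stand two molecules: the alkyne, with a cyano group on C6 and a hydrogen on C9, and a diazo compound whose chain of C7, N5 and N2 starts at the carbon C7, which carries a methyl group. On the right-hand side stands one molecule, with a ring of five atoms: C7, N5, N2, C6 and C9. Two new bonds make that ring: C7-C9 forms and N2-C6 forms. C7-N5 drops to a single bond. C9-C6 is triple on the left and double on the right. The plus charge on N5 and the minus charge on N2 are gone from the right-hand side.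

One group tells the two reactions apart. In the methoxycarbonyl member it is the methoxycarbonyl group, an ester; in the phenyl member it is a phenyl ring. On the left-hand side this group sits on C7, the diazo carbon, itself one of the atoms whose bonds change. On the right-hand side it sits on C7 as well, now a ring carbon bonded to N5 and C9.

The level B3LYP-D3(BJ)/def2-SVP and electronic energy are common to the four reaction energies; in the solvent model no structure is relaxed again: reactants and products stand as optimised in the gas phase; for both members the reaction energy is taken between the separate, relaxed molecules of the two sides, right-hand side less left-hand side; a difference of 1.0 kcal/mol or less is too close to call; above that, the lower reaction energy is the more negative or less positive one.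

The reaction energies in the gas phase are -43.3 kcal/mol (the methoxycarbonyl member) and -46.9 kcal/mol (the phenyl member): the phenyl member is lower in reaction energy by 3.6 kcal/mol.

In a conductor-like polarizable continuum model of toluene, -44.1 kcal/mol is computed as the reaction energy of the methoxycarbonyl member, -47.5 kcal/mol as that of the phenyl member; the difference comes to 3.4 kcal/mol, and the lower value belongs to the phenyl member.

Subtracting the methoxycarbonyl member's reaction energy from the phenyl member's gives the energy of a formal exchange: the phenyl member's reaction forwards, the methoxycarbonyl member's backwards.

From the gas phase to the conductor-like model of toluene, -0.8 kcal/mol is the shift of the methoxycarbonyl member's reaction energy and -0.6 kcal/mol that of the phenyl member's; the difference was -3.6 kcal/mol and becomes -3.4 kcal/mol: a change of 0.2 kcal/mol.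

From 315 reactions of this class 329 pairs were formed and counted: 0.3 kcal/mol is the median size of a difference's change, 0.5 kcal/mol that of a reaction energy's shift; in eight pairs out of ten the change is 0.8 kcal/mol or less; a lower member is named in the gas phase in 261 pairs; in the conductor-like model of toluene that member stays lower in 241, gives way in none, and the call is too close in 20; this pair is part of that count.

Given a further pair from this class, take the difference as it stands in the gas phase and use that value in the conductor-like model of toluene: eight pairs out of ten stay within 0.8 kcal/mol; the lower member stays the lower in 241 of 261 pairs that can be ranked; single reaction energies are shifted more, but less than twice as much: 0.5 kcal/mol against 0.3 kcal/mol in the median; agreement between the two settings is counted; the accuracy of the continuum model is a separate matter.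

The rule, applied to this pair, misses by 0.2 kcal/mol, within the 0.8 kcal/mol allowed; the ranking is the same both times: the phenyl member lies lower in the gas phase and in the conductor-like model of toluene.

How often such an estimate holds was counted on some computed cases of the class; for further cases it may hold less often.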